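Look with me at the groups on the reacting atoms of `N#CC/C=[C:9]1/[CH2:1][C:8](=O)[O:6]1`. C8 carries the carbonyl oxygen of the lactone, C9 carries the exocyclic double bond, whose far carbon bears one hydrogen and a cyanomethyl group, and C1 carries two hydrogens. And O6? That is the ring oxygen. Here is the step as drawn: `N#CC/C=[C:9]1/[CH2:1][C:8](=O)[O:6]1>>N#CCC=[C:9]=[O:6].O=[C:8]=[CH2:1]`. As drawn, from left to right, this step is a [2+2] cycloreversion of a 4-alkylidene beta-lactone to two ketenes.

What do you find on the right? One molecule is `N#CCC=[C:9]=[O:6]`, a ketene with C9 as its central carbon and O6 as its oxygen, and the carbon with the cyanomethyl group at its far end. The other is `O=[C:8]=[CH2:1]`, a ketene with C8 as its central carbon and C1 as its methylene end. Which bonds are gone? C1-C9 breaks, and C8-O6 breaks. Which are new? No new bond joins two atoms that were apart on the left. C1-C8 rises to a double bond, and O6-C9 rises to a double bond.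

In this class one molecule becomes two; a reaction energy here is the product side's energy less the reactant side's, taken between the separate, relaxed molecules of the two sides; everything here is at B3LYP-D3(BJ)/def2-SVP in the gas phase, the geometries and harmonic frequencies too; each species counts as an ideal gas at 1 atm, 298.15 K. This step's reaction energy: 29.8 kcal/mol in electronic energy, 12.7 kcal/mol in free energy; the correction is -17.1 kcal/mol. -13.4 kcal/mol is the entropy term by itself: splitting one molecule into two trades vibration for translation and rotation; zero-point energy and thermal enthalpy make up the other -3.7 kcal/mol of the correction. Over all 8,144 computed steps in which one molecule becomes two, whatever their class, none larger than 24 non-hydrogen atoms, the corrections centre on a median of -15.1 kcal/mol, with four in five between -17.1 kcal/mol and -13.3 kcal/mol; without a class to go by, the estimate is the electronic reaction energy less 15.1 kcal/mol, give or take 2.0 kcal/mol. That margin comes from the steps counted, most of which lose a small molecule, and does not hold for every class: many steps that split a molecule take off about 18 kcal/mol. The 54 steps counted for this class have their median correction at -17.2 kcal/mol, and four in five of the corrections lie between -17.7 kcal/mol and -16.9 kcal/mol; the step told here stands inside that range. With the class known, take 17.2 kcal/mol off a further step's electronic reaction energy to get the one in free energy, with a margin of 0.5 kcal/mol, as far as that range reaches from the median; both margins are on the correction between the two kinds of energy, neither on the level's own error. On this step, by the count of molecules alone, 29.8 kcal/mol less 15.1 kcal/mol gives 14.7 kcal/mol, 2.0 kcal/mol from the computed 12.7 kcal/mol: inside the count's margin of 2.0 kcal/mol. The class's rule yields 29.8 kcal/mol less 17.2 kcal/mol, that is 12.6 kcal/mol, and leaves 0.1 kcal/mol to the computed 12.7 kcal/mol: inside the class's margin of 0.5 kcal/mol; of the two the class's rule lands nearer.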